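The step as drawn is `c1ccccc1-c1cn([C@H]2[C@H](O)[C@H](O)[C@H](O2)CO)c([c:2]c1OC[CH:5]=[CH2:4])=O>>c1(ccccc1)-c1c2OC[CH:5][CH2:4][c:2]2c(=O)n([C@H]2[C@H](O)[C@@H]([C@H](O2)CO)O)c1`. C2 carries the unpaired electron and sits between the carbonyl carbon and the ring carbon that bears the allyloxy group. C4 is the terminal methylene of that allyl group, and C5 is its inner alkene carbon. What has to change? C4-C2 forms and C4-C5 turns into a single bond. In the product C5 carries the unpaired electron. What happens here is a closure of a six-membered ring by an aryl radical onto an allyl group.

What could one foresee from the drawing alone? The forecaster reasoned that a sigma radical of this type should be very reactive, and that the new sigma bond should release much energy. It expected a long forming bond for that reason. The forecaster argued that the short oxygen and methylene link should make the allyl group twist, and that this should add some cost to the barrier. The forecaster thought the tether should also pull the atoms together, which would make the forming bond slightly shorter than in an unconstrained addition.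

What do the two bonds look like at the saddle point? The optimised structure shows C4-C2 at 2.37 Å at the transition state and C4-C5 at 1.34 Å at the transition state. The guess of 2.32 Å for C4-C2 came out 0.05 Å too short. What are the reference values for judging those lengths? The computation yields a C4-C5 length of 1.32 Å in the path's first minimum and C4-C5 at 1.48 Å at the path's product end. The new bond comes to C4-C2 at 1.50 Å at the path's end.

Any height needs its terms fixed: the scale is gas-phase electronic energy, from the minimum on the reactant side. The neural network potential OrbMol v2 provided both energies and geometries. How high is the climb? The calculation shows a 3.3 kcal/mol barrier. The blind guess of 7.5 kcal/mol for the barrier proved 4.2 kcal/mol too high. And what does the whole step deliver? It comes out with a reaction energy of -44.2 kcal/mol, from the first minimum to the last. The barrier is that of one initial conformer. The potential imitates ωB97M-V in def2-TZVPD.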